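What did the forecaster have in hand, and what was missing? It had the drawn structures, the level, the medium and the bonds that change. It had no energy, no length and no bond order. The reactant is `[H]/N=C(/C=C=O)CC=C`, with labels `[H]/N=C(\C[CH:9]=[CH2:6])[CH:8]=[C:2]=O`. C8 and C2 are the two carbons of the ketene unit, and C8 is bonded to the imine carbon. That same imine carbon carries a methylene group, which leads on to the alkene carbons C9 and C6, C6 being the methylene end. In the product `[H]/N=C1\C[CH:9]2[CH2:6][CH:8]1[C:2]2=O` two new bonds appear. C8-C6 forms, and C9-C2 forms. Nothing breaks as drawn, and the product holds a cyclobutanone built into a bicyclic frame.

What can be argued from that alone? The forecaster reasoned that C2 is the electrophilic carbon of the ketene and would reach for the alkene ahead of its neighbour. It thought that the imine next to C8 spreads out the electron density of that carbon, so that this end should be the slower one to bond. The forecaster therefore pictured C9-C2 as the tighter contact at the saddle point, and it pictured C8-C6 as still open there. On the barrier, the forecaster argued that the short tether and the small bicyclic frame should cost energy already at the saddle point. It reasoned further that the imine stabilises the starting ketene, which would add to the climb. The forecaster concluded that one bond largely made and the other hardly started should give a transition state that is central in progress.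

The first thing that has to be known is the geometry of the saddle point. The reacting atoms there form a ring of four atoms, and the optimised structure has a single imaginary frequency of 360i cm-1. How wide is the open side of that ring? The calculation finds C8-C6 at 2.47 Å at the transition state. On this distance, the forecast of 2.45 Å for C8-C6 came out 0.02 Å too short, which counts as a hit. And the other side? There the saddle point shows C9-C2 at 1.67 Å. The forecast of 1.85 Å for C9-C2 came out 0.18 Å too long. For scale, the ends to which these distances are heading are C8-C6 at 1.57 Å at the product end of the path and C9-C2 at 1.54 Å.

A distance alone does not say how much bonding there is, so a second measure is needed, and its definition has to come with it: the bond orders are of Wiberg's kind, in the IAO basis and the charges are IAO charges, at B3LYP-D3(BJ)/def2-SVP. By that measure, the bond order of C9-C2 at the transition state, 0.69, is larger than that of C8-C6, 0.36. The two bonds drawn as double in the reactant are touched as well, with a bond order of 1.23 for C8-C2 at the transition state and a bond order of 1.19 for C9-C6. How far along is each new bond on its own scale? C8-C6 stands at 38% of its change in bond order, and C9-C2 stands at 75% of its change in bond order. Does the path pause anywhere between the two closures? In the calculation the path runs in one stage. What, then, of the position of the saddle point as a whole? The number that speaks to it is an average: the two forming bonds have made 56% of their change in bond order on average at the transition state. On that question, the blind forecast that the transition state would be central holds: the transition state is central.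

What remains is the energy, and an energy means nothing until its convention is fixed: barriers are counted from the minimum at the reactant end of the path; unless something else is named they are given in electronic energy, in the gas phase, at ωB97M-V/def2-TZVP//B3LYP-D3(BJ)/def2-SVP. Between its two ends the step has a -6.7 kcal/mol reaction energy in electronic energy between the minima at the two ends of the path at ωB97M-V/def2-TZVP//B3LYP-D3(BJ)/def2-SVP in the gas phase. How high is the climb? The computed path has a barrier in electronic energy above the minimum at the reactant end of the path at ωB97M-V/def2-TZVP//B3LYP-D3(BJ)/def2-SVP in the gas phase that comes to 33.2 kcal/mol. Set against that figure, the blind forecast of 28.0 kcal/mol for the barrier in electronic energy above the minimum at the reactant end of the path at ωB97M-V/def2-TZVP//B3LYP-D3(BJ)/def2-SVP in the gas phase came out 5.2 kcal/mol too low.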